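`C/[CH:6]=[CH:5]/[CH:4]=[CH:9]/Cl.O=C/[CH:2]=[CH:3]/Cl>>C[C@H:6]1[CH:5]=[CH:4][C@@H:9](Cl)[C@@H:2](C=O)[C@@H:3]1Cl`

`CO/[CH:9]=[CH:4]/[CH:5]=[CH:6]/C.O=C/[CH:2]=[CH:3]/Cl>>CO[C@@H:9]1[CH:4]=[CH:5][C@H:6](C)[C@@H:3](Cl)[C@@H:2]1C=O`

The pair shown is made of two reactions of a single class: from left to right as drawn, a Diels-Alder reaction each time.

In both the chloro member and the methoxy member, the left-hand side holds the same open-chain aldehyde, with a double bond C3-C2, a formyl group on C2 and a chlorine atom on C3. Beside it stands a chain of four carbons, C6, C5, C4 and C9, with double bonds C6-C5 and C4-C9 and a methyl group on C6. The right-hand side of each member is a single molecule, built on a six-membered carbon ring of C2, C3, C4, C5, C6 and C9. Two bonds stand there that the left-hand side lacks: the new bonds C6-C3 and C9-C2. C6-C5, C4-C9 and C3-C2 each drop to a single bond, and C5-C4 rises to a double bond. The one group that is changed stands on C9: a chlorine atom in the chloro member, a methoxy group, bonded through its oxygen, in the methoxy member. On the left-hand side, that group sits directly on an atom whose bonds change, the chain end C9. On the right-hand side, it sits on the same atom, now a ring carbon bonded to C2 and C4.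

A difference of 1.0 kcal/mol or less is too close to call; above that, the lower reaction energy is the more negative or less positive one; the four numbers rest on the structures optimised at B3LYP-D3(BJ)/def2-SVP; a reaction energy is, for both members, the difference between the separate, relaxed molecules of the two sides, left-hand side subtracted from right-hand side; only the level changes; the reaction energies stay electronic and in the gas phase.

At B3LYP-D3(BJ)/def2-SVP, -43.4 kcal/mol is computed as the reaction energy of the chloro member, -37.7 kcal/mol as that of the methoxy member: a difference of 5.7 kcal/mol, and the chloro member lies lower.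

The chloro member's reaction energy at B3LYP-D3(BJ)/def2-TZVP amounts to -35.0 kcal/mol, the methoxy member's to -30.2 kcal/mol; the chloro member's reaction energy is the lower of the two, by 4.8 kcal/mol.

The difference, the methoxy member's reaction energy less the chloro member's, is itself a reaction energy: that of a formal exchange, the methoxy member's reaction run forwards and the chloro member's run backwards.

The shifts from B3LYP-D3(BJ)/def2-SVP to B3LYP-D3(BJ)/def2-TZVP are +8.4 kcal/mol (the chloro member) and +7.5 kcal/mol (the methoxy member); the difference between the two changes by 0.9 kcal/mol, from +5.7 kcal/mol to +4.8 kcal/mol.

For 3,580 pairs from 3,825 reactions of the class, one reaction energy shifts by 7.7 kcal/mol and a pair's difference by 0.4 kcal/mol (median sizes); in eight pairs out of ten the difference changes by 0.9 kcal/mol at most; a lower member is named at B3LYP-D3(BJ)/def2-SVP in 2,304 pairs; at B3LYP-D3(BJ)/def2-TZVP that member stays lower in 2,049, gives way in 27, and the call is too close in 228; this pair was itself counted.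

If a further pair from the class is to be judged, estimate the difference at B3LYP-D3(BJ)/def2-TZVP by the one at B3LYP-D3(BJ)/def2-SVP; eight times out of ten the two lie within 0.9 kcal/mol; of the 2,304 ranked pairs the ranking survives in 2,049; single reaction energies are shifted at least twice as much, 7.7 kcal/mol against 0.4 kcal/mol in the median; the 0.9 kcal/mol reflects how the differences scatter, not how accurate either level is.

Held against that rule, this pair's difference changes by 0.9 kcal/mol, within the rule's 0.9 kcal/mol; the chloro member stays the lower member, at B3LYP-D3(BJ)/def2-SVP and at B3LYP-D3(BJ)/def2-TZVP.

How often such an estimate holds was counted on some computed cases of the class; for further cases it may hold less often.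

The reaction energies are better taken from ωB97M-V/def2-TZVP, which on the same geometries gives -45.2 kcal/mol for the chloro member and -41.4 kcal/mol for the methoxy member.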